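`CC(C)(C)[C:3]([S:5][CH2:7][CH:8]=[CH2:4])=[CH2:9]`

What does it do to this sulfur shift when the tert-butyl group on C3 is swapped for a phenoxy group?

Start with the drawings, because they already tell you a lot. In `CC(C)(C)[C:3]([S:5][CH2:7][CH:8]=[CH2:4])=[CH2:9]`, C3 carries a tert-butyl group, S5 and the methylene end C9. In `c1ccc(O[C:3]([S:5][CH2:7][CH:8]=[CH2:4])=[CH2:9])cc1`, the same carbon carries a phenoxy group, joined through its oxygen. The group that changes therefore sits directly on C3, one of the reacting atoms, and nothing else differs. In both members the new bond C9-C4 forms and S5-C7 breaks. C3-S5 rises to a double bond and C9-C3 drops to a single bond, while C7-C8 rises to a double bond and C8-C4 drops to a single bond. The six reacting atoms make a chair ring at the transition state.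

Before any numbers, here is what a forecaster expected from the structures alone. The forecaster reasoned that an oxygen lone pair on C3 would feed electron density into the C9-C3 double bond and the developing carbon-sulfur double bond. It expected this donation to lower the energy of the transition state relative to the reactant. The forecaster also argued that the oxygen would conjugate with the new carbon-sulfur double bond in the product, and that the transition state would borrow part of that stabilization. The tert-butyl group was thought to offer only weak donation and to be close to neutral in the chair. The forecaster concluded that the phenoxy member would have the lower barrier, and it guessed a definite size for the gap.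

What follows is electronic energy at ωB97M-V/def2-TZVP on geometries from B3LYP-D3(BJ)/def2-SVP in the gas phase wherever nothing else is named, with each barrier counted from the reactant at its lowest located minimum. On the order of the two barriers, the blind forecast that the phenoxy member would have the lower barrier holds: the barrier in electronic energy above the reactant at its lowest located minimum at ωB97M-V/def2-TZVP//B3LYP-D3(BJ)/def2-SVP in the gas phase for the phenoxy member, 24.1 kcal/mol, is lower than that for the tert-butyl member, 25.9 kcal/mol. The blind forecast of 3.0 kcal/mol for the gap by which the phenoxy member would lie below the other, both barriers taken in electronic energy above the reactant at its lowest located minimum at ωB97M-V/def2-TZVP//B3LYP-D3(BJ)/def2-SVP in the gas phase, came out 1.2 kcal/mol too large, which counts as a hit. Stated as a plain difference, the barrier in electronic energy above the reactant at its lowest located minimum at ωB97M-V/def2-TZVP//B3LYP-D3(BJ)/def2-SVP in the gas phase of the phenoxy member lies 1.8 kcal/mol below that of the tert-butyl member.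

Now look inside the two transition states. Bond orders are Wiberg bond orders in the IAO basis and charges are IAO charges, at B3LYP-D3(BJ)/def2-SVP. C9 is bonded to C3, so begin with the forming bond C9-C4. In the optimised structures, C9-C4 at the transition state of the tert-butyl member, 2.15 Å, is shorter than that bond at the transition state of the phenoxy member, 2.21 Å. S5 is the other ring neighbour of C3, and the bond it loses is S5-C7. Here S5-C7 at the transition state of the phenoxy member, 2.30 Å, is shorter than that bond at the transition state of the tert-butyl member, 2.37 Å. Taking each structure as a whole, the transition state is central in both members.

The neighbours of C3 also carry charge. The calculation has C9 with a charge of -0.26 e at the transition state of the tert-butyl member and S5 with a charge of -0.07 e. The other member has C9 with a charge of -0.28 e at the transition state of the phenoxy member and S5 with a charge of -0.05 e. C7 and C4 are also in the ring, and for them the two members are about the same in the charge on C7 and the charge on C4, all at the transition state.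

Next, see where the step ends: at `C=CCCC(=S)C(C)(C)C` and `C=CCCC(=S)Oc1ccccc1`. For these two products, the reaction energy in electronic energy between the separate, relaxed molecules of the two sides at ωB97M-V/def2-TZVP//B3LYP-D3(BJ)/def2-SVP in the gas phase for the phenoxy member, -13.6 kcal/mol, is lower than that for the tert-butyl member, -4.3 kcal/mol. You can also compare the barriers at the level used for the geometries, where the barrier in electronic energy above the reactant at its lowest located minimum at B3LYP-D3(BJ)/def2-SVP in the gas phase for the tert-butyl member, 18.9 kcal/mol, is higher than that for the phenoxy member, 17.8 kcal/mol.

Does the length of the forming bond at the transition state go along with the barrier here?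

In this pair the lower barrier in electronic energy above the reactant at its lowest located minimum at ωB97M-V/def2-TZVP//B3LYP-D3(BJ)/def2-SVP in the gas phase goes with the longer C9-C4 distance at the transition state.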